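Which bonds does the step `CCC[CH2:7][CH2:2][Se@:1](C)=[O:8]>>CCC[CH:7]=[CH2:2].C[Se:1][OH:8]` make and break, and what stands on its two sides?

The step drawn here, read from left to right, is a selenoxide syn elimination.

Se1 bears a methyl group and O8, which is drawn with a double bond to selenium, and the drawing specifies the configuration at Se1. C2, the carbon on Se1, is a methylene carbon. C7, its neighbour along the chain, is a methylene carbon that carries a propyl group and H7. The reactant `CCC[CH2:7][CH2:2][Se@:1](C)=[O:8]` is one molecule, a straight chain of five carbons joined through C2 to Se1. The product side holds two molecules. The first, `[CH2:2]=[CH:7]CCC`, is a terminal alkene of five carbons with C2 as its methylene end. The second, `C[Se:1][OH:8]`, has a methyl group and a hydroxyl group on selenium, and that hydroxyl group consists of O8 and H7. H7-O8 forms. H7-C7 breaks, and C2-Se1 breaks. C7-C2 rises to a double bond, and Se1-O8 drops to a single bond.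

Throughout this class one molecule becomes two; both reaction energies are differences between the separate, relaxed molecules of the two sides, product side less reactant side; the level is B3LYP-D3(BJ)/def2-SVP in the gas phase, for geometries and harmonic frequencies too. A correction of -2.7 kcal/mol leads from this step's reaction energy of 2.8 kcal/mol in electronic energy to 0.1 kcal/mol with zero-point energy. Splitting one molecule into two turns some vibrations into free motion; each vibration holds zero-point energy even at absolute zero, and the product side carries less of that energy. Leaving the class aside and counting all 8,144 computed steps in which one molecule becomes two, none larger than 24 non-hydrogen atoms, the median of the corrections is -3.8 kcal/mol and four in five fall between -5.0 kcal/mol and -2.4 kcal/mol; without a class to go by, the estimate is the electronic reaction energy less 3.8 kcal/mol, give or take 1.4 kcal/mol. Within the class, over 106 counted steps, the correction has its median at -2.3 kcal/mol; -2.7 kcal/mol to -1.9 kcal/mol holds four of five; this step's own correction lies at the lower end of that range. The finer rule puts the reaction energy with zero-point energy of a further step of the class at its electronic reaction energy less 2.3 kcal/mol, margin 0.4 kcal/mol, as far as that range reaches from the median; the margins told here describe the correction's spread, not the reaction energy's accuracy. On this step, by the count of molecules alone, 2.8 kcal/mol less 3.8 kcal/mol gives -1.0 kcal/mol, 1.1 kcal/mol from the computed 0.1 kcal/mol: inside the count's margin of 1.4 kcal/mol. The class's rule on this step: 2.8 kcal/mol less 2.3 kcal/mol gives 0.5 kcal/mol, 0.4 kcal/mol from the computed 0.1 kcal/mol, inside the class's margin of 0.4 kcal/mol; of the two the class's rule lands nearer.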